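`CC(=O)[C:5]#[N+:9][N-:6]C.C/[CH:3]=[CH:2]/C`

Two bonds have to be made here, C5-C3 and N6-C2, and you can find both in the reaction as drawn: `CC(=O)[C:5]#[N+:9][N-:6]C.C/[CH:3]=[CH:2]/C>>CC(=O)[C:5]1=[N:9][N:6](C)[C@H:2](C)[C@H:3]1C`. Read the left side with me. C5 carries the acetyl group and is joined to N9 by a triple bond. N9 bears the positive formal charge, and N6, next to it, bears the negative formal charge and a methyl group. The other molecule is an alkene: C3 and C2 are joined by a double bond, and each of them carries a methyl group. Now read the right side. C5 is bonded to C3, N6 is bonded to C2, and both formal charges are gone. The product holds a five-membered ring. Nothing is drawn as broken outright: C3-C2 drops to a single bond, and C5-N9 is drawn as a double bond on the right. Hold on to C5-C3 and N6-C2 as you read on: they are the two bonds to watch.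

As drawn, from left to right, this step is a 1,3-dipolar cycloaddition of a nitrile imine to an alkene.

You need the ground rules for every number to come. What follows is electronic energy at B3LYP-D3(BJ)/def2-SVP in the gas phase, with each barrier counted from the complex of the two partners, wherever nothing else is named. The bond orders are of Wiberg's kind, in the IAO basis and the charges are IAO charges.

Now walk along the path from the left side, and keep your eye on C5 and C3, then on N6 and C2. In the calculation, the point at 2% of the stretch of the path in which the bonds change has an electronic energy at B3LYP-D3(BJ)/def2-SVP in the gas phase of 5.4 kcal/mol above the complex of the two partners, with 2.51 Å for C5-C3 (bond order 0.08), 2.93 Å for N6-C2 (0.04).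

How high is the barrier? The calculation gives a 7.2 kcal/mol barrier at B3LYP-D3(BJ)/def2-SVP in the gas phase, in electronic energy, above the complex of the two partners, with a 9.3 kcal/mol barrier at ωB97M-V/def2-TZVP//B3LYP-D3(BJ)/def2-SVP in the gas phase, in electronic energy, above the complex of the two partners beside it.

And where on the path does the transition state lie? 17% of the stretch of the path in which the bonds change lies before the transition state. How far have the bond changes come there? Judged by how far the bond changes have come at the transition state, 18% on average (under 40% early, over 60% late), the transition state is early; the per cent of the stretch says where it lies on the way, which is another measure. Which of the two new bonds has come further at that transition state, C5-C3 or N6-C2? At the transition state, N6-C2 is less advanced than C5-C3.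

And do the two bonds change together or one after the other? Along the path N6-C2 lags behind C5-C3. At which points of the path does each of them reach the middle of its change? C5-C3 reaches half of its change at 28% of the stretch of the path in which the bonds change, and N6-C2 reaches half of its change at 67% of that stretch. The path runs in two stages through a single transition state, with no minimum between them.

Now turn to the atoms C5, C3, N6 and C2 once more. On the computed path, the point at 99% of the stretch of the path in which the bonds change has an electronic energy at B3LYP-D3(BJ)/def2-SVP in the gas phase of 42.4 kcal/mol below the complex of the two partners, with 1.52 Å for C5-C3 (bond order 0.96), 1.64 Å for N6-C2 (0.87). The point at 99% of that stretch is not the path's end: its energy stands 20.8 kcal/mol above the minimum at the product end of the path. The step has a -63.2 kcal/mol reaction energy at B3LYP-D3(BJ)/def2-SVP in the gas phase, in electronic energy, between the minima at the two ends of the path.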